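The reactant `N#C[C@@H]([CH3:1])[CH2:2][OH:3]` has one central carbon that carries three groups: a cyano group, the methyl group of C1 and the hydroxymethyl group of C2. H1 is one of the methyl hydrogens, and O3 is the hydroxyl oxygen on C2. C1 and C2 are not bonded to each other; both hang on the central carbon.

Which bonds have to change? The products are `N#CC1[CH2:1][CH2:2]1` and `[OH2:3]`. C1-C2 forms and closes a three-membered ring over the central carbon, and O3-H1 forms to give water. C1-H1 breaks, and C2-O3 breaks. The four reacting atoms C1, H1, O3 and C2 make up a ring of four atoms at the transition state.

What would one expect from the structures alone? The forecaster reasoned that the hydrogen has to be taken from an unactivated methyl group by a weakly basic hydroxyl oxygen. It reasoned that the oxygen must depart from a carbon that becomes one terminus of the new ring bond, and that the small ring of reacting atoms would force badly bent partial bonds. The cyano group was expected to take up some of the negative character developing at C1, but the forecaster judged that this could not make up for the poor alignment. The barrier should therefore be very costly. On geometry, the forecaster thought that the hydrogen transfer would be the more advanced change, with C1-H1 clearly stretched. The forecaster argued that ring closure would be driven by the departure of the oxygen, so that C1-C2 should remain long with only a small part of its final bond order.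

Bond orders (Wiberg, IAO basis) and IAO charges are ours, at B3LYP-D3(BJ)/def2-SVP on the geometries of the data set of Grambow, Pattanaik and Green, as is any energy named at that level. The saddle point and the energies at ωB97X-D3/def2-TZVP are that set's own: electronic energies with zero-point energy in the gas phase, each side as the set optimised it, the molecules of a side together as one complex. The set checked that the motion of the imaginary mode fits the bonds that change, and it reports no path followed down from the saddle point.

How long are the four bonds at the saddle point? The calculation gives lengths of 2.13 Å for C1-C2 and 1.17 Å for O3-H1 and 1.43 Å for C1-H1 and 2.06 Å for C2-O3 at the transition state. For reference, the two breaking bonds show C1-H1 at 1.09 Å in the reactant and C2-O3 at 1.41 Å. On the ring-closing distance: the blind forecast of 2.10 Å for C1-C2 at the transition state came out 0.03 Å too short, which counts as a hit. On the bond to hydrogen at the methyl carbon: the forecast of 1.38 Å for C1-H1 came out 0.05 Å too short, which counts as a hit.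

How far has each bond come? On the two breaking bonds: C1-H1 has made 58% of its change in bond order, and C2-O3 has made 53% of its change in bond order. On the two forming bonds: O3-H1 has made 52% of its change in bond order, and C1-C2 has made 31% of its change in bond order. On the hydrogen transfer against the ring closure: the blind forecast that C1-H1 would be further along than C1-C2 at the transition state holds: at the transition state, C1-H1 is further along than C1-C2.

Where does the saddle point stand between the two sides? The four forming and breaking bonds have made 48% of their change in bond order on average at the transition state, and the saddle point is central.

What kind of motion belongs to it? The calculation gives a single imaginary frequency of 1921i cm-1.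

How high is the barrier? The calculation gives a barrier above the reactant that comes to 99.7 kcal/mol. On this height: the blind forecast of 82.0 kcal/mol for the barrier came out 17.7 kcal/mol too low.

How do the two sides compare? The calculation gives a reaction energy that comes to 12.8 kcal/mol. For the way back it gives an 86.9 kcal/mol reverse barrier above the products' complex.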